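`CC(C)[O-:3].C[CH:7](C)[Br:4]`

Two bonds change in this reaction: O3-C7 forms and C7-Br4 breaks. The whole event is written `CC(C)[O-:3].C[CH:7](C)[Br:4]>>CC(C)[O:3][CH:7](C)C.[Br-:4]`. The first partner, `CC(C)[O-:3]`, is an alkoxide. Its oxygen O3 carries the formal negative charge and is bonded to a carbon that bears two methyl groups and one hydrogen. The second partner, `C[CH:7](C)[Br:4]`, is an alkyl bromide. Its carbon C7 is bonded to Br4, to two methyl groups and to one hydrogen. Both central carbons are therefore secondary, and the carbon skeletons of the two partners are the same. In the products, `CC(C)[O:3][CH:7](C)C` is an ether in which O3 bridges two such carbon atoms, and `[Br-:4]` is a free anion. The formal charge that begins on O3 ends on Br4, and C7 keeps four neighbours at both ends of the reaction.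

The drawn structures leave several things open. Does the exchange at C7 pass through an intermediate, or is there a single climb? Where on the path does the transition state lie? How far has each of the two bonds come at that place? How high is the barrier?

A scale is needed for reading how far a bond has come: the bond orders are of Wiberg's kind, in the IAO basis and the charges are IAO charges. The energies need a convention as well: unless something else is named, an energy here is an electronic energy at B3LYP-D3(BJ)/ma-def2-SVP (with p functions on hydrogen) in a conductor-like polarizable continuum model of acetonitrile, and a barrier is counted from the complex of the two partners; the geometries were optimised in that medium too.

The shape of the path is the opening question, and the calculation finds that the path runs in one stage. The place of the saddle point can then be asked for, and the transition state lies at 29% of the stretch of the path in which the bonds change.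

The point to inspect next stands a short way on the reactant side of that place. What matters there is the distance of O3 from C7, the length of the bond from C7 to Br4, and the bond order that each contact holds. In the computed path, 25% into the stretch of the path in which the bonds change, the electronic energy at B3LYP-D3(BJ)/ma-def2-SVP (with p functions on hydrogen) in a conductor-like polarizable continuum model of acetonitrile stands at 8.4 kcal/mol above the complex of the two partners; O3-C7 is 2.54 Å long (bond order 0.16), C7-Br4 is 2.39 Å long (0.56).

At the saddle point itself the two bonds can be set against each other, and at the transition state, O3-C7 is less advanced than C7-Br4. On the position of the saddle point, judged by how far the bond changes have come, the transition state is early.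

Each bond also has a place on the path at which it passes the midpoint of its own change. For the bond to bromine, C7-Br4 reaches half of its change at 34% of the stretch of the path in which the bonds change. For the bond to oxygen, O3-C7 reaches half of its change at 56% of that stretch.

What remains of the geometry is the product end of the path. The things to read there are the length of the ether bond at C7, the distance of the bromide from C7, and the energy relative to the starting complex. Close to that end, 96% into the stretch of the path in which the bonds change, the electronic energy at B3LYP-D3(BJ)/ma-def2-SVP (with p functions on hydrogen) in a conductor-like polarizable continuum model of acetonitrile stands at 27.5 kcal/mol below the complex of the two partners; O3-C7 is 1.63 Å long (bond order 0.84), C7-Br4 is 3.09 Å long (0.02).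

The last question is the height of the climb. The path's own top gives a barrier in electronic energy above the complex of the two partners at B3LYP-D3(BJ)/ma-def2-SVP (with p functions on hydrogen) in a conductor-like polarizable continuum model of acetonitrile that comes to 8.5 kcal/mol. A single-point energy on the same geometries yields a barrier in electronic energy above the complex of the two partners at ωB97M-V/def2-TZVP//B3LYP-D3(BJ)/ma-def2-SVP (with p functions on hydrogen) in a conductor-like polarizable continuum model of acetonitrile that comes to 11.1 kcal/mol.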